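The one bond to be made in `COC(=O)[C:4]([C:7](C(F)(F)F)=[CH2:9])=[N+:5]=[N-:2]>>COC(=O)[C:4]1=[C:7](C(F)(F)F)[CH2:9][N:2]=[N:5]1` is C9-N2, and none has to break. As drawn, from left to right, this step is a 1,5-electrocyclisation of a vinyldiazo compound to a 3H-pyrazole. The reactant, `[CH2:9]=[C:7]([C:4](=[N+:5]=[N-:2])C(=O)OC)C(F)(F)F`, is a methyl ester with the diazo group on C4: N5 is bonded to C4 and bears the formal positive charge, while N2 is the terminal nitrogen and bears the formal negative charge. The other neighbours of C4 are the ester carbonyl carbon and C7. C7 carries the trifluoromethyl group and is double-bonded to C9, a methylene end with two hydrogens. The product, `COC(=O)[C:4]1=[C:7](C(F)(F)F)[CH2:9][N:2]=[N:5]1`, carries no formal charge and contains a five-membered ring. Its ring atoms are C4, C7, C9, N2 and N5. C9-N2 closes the ring. C9-C7 drops to a single bond, which leaves C9 a ring methylene between C7 and N2. C7-C4 rises to a double bond, with the ester group on C4 and the trifluoromethyl group on C7. C4 and N5, doubly bonded in the diazo group, are singly bonded in the ring. N2 has no substituent beyond its ring neighbours C9 and N5. Only the level of the energy changes: the geometries are those of B3LYP-D3(BJ)/def2-SVP; electronic energies in the gas phase are used throughout; by reaction energy is meant the difference between the reactant and the product, each at its lowest located minimum. For this step the calculation gives a reaction energy of 0.9 kcal/mol at M06-2X/def2-TZVP and of -3.7 kcal/mol at ωB97M-V/def2-TZVP: the reaction energy shifts by -4.6 kcal/mol; the two levels give the reaction energy opposite signs. Within the class, over 97 counted steps, the shift has a median of -3.8 kcal/mol, eight of ten from -4.5 kcal/mol to -3.5 kcal/mol; this step is among those counted and lies under that span. As to a further step of the class, its reaction energy at M06-2X/def2-TZVP less 3.8 kcal/mol stands for the one at ωB97M-V/def2-TZVP, usually to within 0.7 kcal/mol, that span's farthest reach from its median; the margin tells how well the one level can stand in for the other in this class, not how accurate either is. For this step the rule yields 0.9 kcal/mol less 3.8 kcal/mol, that is -2.9 kcal/mol; at ωB97M-V/def2-TZVP the calculation gives -3.7 kcal/mol, a gap of 0.8 kcal/mol, outside the margin.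

How often such an estimate holds was counted on some computed cases of the class; for further cases it may hold less often.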